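The bonds to be made and broken are read from the labels of the reaction as drawn: `C[S@:2](=[O:9])[C@@:4](C)(c1ccc(F)cc1)[CH3:1]>>C[S:2][OH:9].C[C:4](c1ccc(F)cc1)=[CH2:1]`. As drawn, from left to right, this step is a sulfoxide syn elimination. One bond forms, H1-O9, and two bonds break, H1-C1 and C4-S2, while C1-C4 rises to a double bond and S2-O9 drops to a single bond. The reactant is one neutral molecule, a sulfoxide with no formal charge drawn on any atom. Its sulfur, S2, is drawn with a defined configuration and carries three groups: a methyl group, the terminal oxygen O9 through a double bond, and the carbon C4. C4 bears no hydrogen. Besides S2, it holds a methyl group, the methyl carbon C1, and a benzene ring with a fluorine para to C4. The labels single out C1 of the two methyl groups on C4 as the carbon that gives up H1. The atom that receives H1 is O9, and the two are linked in the reactant through the chain O9, S2, C4, C1. The fluorine, the ring and the methyl group on S2 stand outside the labelled bonds and stay where they are drawn. Two molecules come out of the one reactant. The sulfur product keeps the methyl group on S2 and O9, now a hydroxyl oxygen bearing the former H1. The other, an alkene, has C4 bearing the ring and the methyl group and double-bonded to C1, a methylene end with two hydrogens left. On geometries from B3LYP-D3(BJ)/def2-SVP throughout: electronic energies in the gas phase, with barriers from the reactant at its lowest located minimum. 18.7 kcal/mol at B3LYP/def2-SVP, 19.8 kcal/mol at B3LYP-D3(BJ)/def2-SVP: this step's barrier moves by +1.1 kcal/mol between the two. Among the 35 steps of its class computed alike the median move is +0.7 kcal/mol; between -0.3 kcal/mol and +1.2 kcal/mol lie eight of ten: this step lies inside that span. In eight of ten or more of these steps the class's median, added to the barrier at B3LYP/def2-SVP, gave the barrier at B3LYP-D3(BJ)/def2-SVP to within 1.0 kcal/mol: on a next step of the class computed alike allow for that much. On this step itself 18.7 kcal/mol with the median added gives 19.4 kcal/mol, 0.4 kcal/mol from the 19.8 kcal/mol at B3LYP-D3(BJ)/def2-SVP: within that allowance; taken as it is, the barrier at B3LYP/def2-SVP misses that at B3LYP-D3(BJ)/def2-SVP by 1.1 kcal/mol; this step is one of the 35 steps counted. B3LYP-D3(BJ)/def2-SVP puts this step's barrier too low: on the same geometries ωB97M-V/def2-TZVP gives 34.3 kcal/mol.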